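The reacting atoms of `O[C@@H]1[C@H](C[N:5]([CH2:9]1)Cc1cnccc1)CO.c12ccccc1C(=O)[N:3]([O:1])C2=O>>c1c(C[N:5]2[CH:9][C@@H]([C@@H](CO)C2)O)cncc1.[N:3]1(C(=O)c2ccccc2C1=O)[OH:1]` are surrounded by several groups. The substrate has a five-membered ring with one nitrogen. C9 is a ring carbon that bears H9, and it is bonded to the ring nitrogen N5 and to the ring carbon carrying a hydroxyl group. N5 also carries a pyridinylmethyl group. In the phthalimide oxyl, O1 is bonded to the imide nitrogen N3, and two carbonyl groups flank N3. The C9-H9 bond breaks and the H9-O1 bond forms. Read left to right, the step is a hydrogen atom transfer to the phthalimide N-oxyl radical.

The forecaster had the structures, the changing bonds, the method and the questions, and no number. From the structures, the lone pair on N5 should overlap with the breaking bond and weaken it. The two carbonyl groups should make O1 strongly electrophilic. The hydroxyl-bearing neighbour of C9 should blunt this activation slightly. The forecaster judged the new bond to O1 to be unusually weak, about as strong as the activated bond at C9. It expected a nearly symmetric transition state. The forecaster reasoned that the breaking bond should stretch somewhat further than the forming one. An activated amine position and an electrophilic oxyl should keep the electronic barrier down. The forecaster argued that loss of zero-point energy in the stretching mode would reduce the barrier, and that tightening of the two partners would add an entropic cost.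

How long are the two bonds to the moving hydrogen? The calculated geometry has H9-O1 of length 1.42 Å and C9-H9 at 1.22 Å in the transition structure. The forecast of 1.22 Å for H9-O1 proved 0.20 Å too short. For the breaking bond, the guess of 1.29 Å for C9-H9 came out 0.07 Å too long. As points of reference, the computation finds a C9-H9 separation of 1.11 Å at the reactant end of the path and H9-O1 at 1.01 Å at the product end of the path. Two further bonds differ between the three pictures. The ring bond at the radical carbon appears as N5-C9 at 1.45 Å at the path's start, N5-C9 at 1.40 Å in the transition state and N5-C9 at 1.38 Å at the end of the path. On the oxyl side there are N3-O1 at 1.25 Å at the start of the path, N3-O1 at 1.32 Å at the transition state and N3-O1 at 1.36 Å at the path's product end.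

How large is the barrier? For the energies, the zero is the complex of the two partners, with gas-phase free energy (low modes after Grimme, 298 K, 1 atm). OrbMol v2 (a neural network potential) provided the energies and geometries. The potential imitates ωB97M-V with def2-TZVPD. A small network taught on similar steps at the potential's target DFT level corrected the electronic energies. The step has a 10.8 kcal/mol barrier. The blind guess of 8.5 kcal/mol for the barrier proved 2.3 kcal/mol too low. For the balance of the step, the calculation gives a reaction energy of 3.5 kcal/mol from the first minimum to the last, with the products still together as one complex. Only one starting arrangement and conformer of the partners was followed. Not drawn is a hydrogen bond at all three points, from a hydroxyl hydrogen that stays on its atom to a carbonyl oxygen (two bonds from N3). The thermal terms come from the potential without the correction.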